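`C[N-:9][N+:5]#[C:2]c1ccc(F)cc1.CO[C:3]#[CH:7]`

Two bonds have to be made on this board, C2-C3 and N9-C7, and the reaction we are looking at is `C[N-:9][N+:5]#[C:2]c1ccc(F)cc1.CO[C:3]#[CH:7]>>CO[c:3]1[c:2](-c2ccc(F)cc2)[n:5][n:9](C)[cH:7]1`. As drawn, from left to right, this step is a 1,3-dipolar cycloaddition of a nitrile imine to an alkyne.

None has to be broken outright. C2-N5 is drawn as a triple bond in the left partner and C3-C7 as a triple bond in the alkyne, and on the right of the arrow both pairs of atoms sit inside a ring.

Let us read the left partner by itself. In `C[N-:9][N+:5]#[C:2]c1ccc(F)cc1` a chain of three atoms runs from N9, which bears the methyl group and a formal negative charge, through N5, with its formal positive charge, to C2, which carries the para-fluorophenyl ring. In `CO[C:3]#[CH:7]` C3 carries the methoxy group and C7 carries the hydrogen of the terminal alkyne. C3 and C7 are the two ends of the triple bond, and C2 and N9 are the two ends of the chain.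

Each new bond joins one end of the chain to one end of the alkyne. In the product `CO[c:3]1[c:2](-c2ccc(F)cc2)[n:5][n:9](C)[cH:7]1` the methoxy group stands on C3, which is bonded to C2 with its aryl ring, and C7 keeps its hydrogen between C3 and N9. N5 and N9 remain bonded to each other, and the methyl group stays on N9. The ring of the drawn product has five members.

We need a common footing for the numbers. Barriers are counted from the complex of the two partners; unless something else is named they are given in electronic energy, in the gas phase, at B3LYP-D3(BJ)/def2-SVP. Bond orders are Wiberg bond orders in the IAO basis.

Now we put our fingers on C2 and C3, and on N9 and C7. At 2% of the stretch of the path in which the bonds change the electronic energy at B3LYP-D3(BJ)/def2-SVP in the gas phase is 5.1 kcal/mol above the complex of the two partners, with C2-C3 at 2.57 Å (bond order 0.08), N9-C7 at 2.67 Å (0.07).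

Where does the transition state lie? The transition state comes at 19% of the stretch of the path in which the bonds change.

How high does it stand? The calculation finds a barrier in electronic energy above the complex of the two partners at B3LYP-D3(BJ)/def2-SVP in the gas phase that comes to 7.0 kcal/mol. Beside it stands a barrier in electronic energy above the complex of the two partners at ωB97M-V/def2-TZVP//B3LYP-D3(BJ)/def2-SVP in the gas phase that comes to 8.9 kcal/mol.

How far have the bond changes come at that point? Judged by how far the bond changes have come at the transition state, 15% on average (under 40% early, over 60% late), the transition state is early; the per cent of the stretch says where it lies on the way, which is another measure.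

Along the path the bonds change in one stage.

Back on the board, C2-C3 and N9-C7 are the bonds to read once more. At 76% of the stretch of the path in which the bonds change the electronic energy at B3LYP-D3(BJ)/def2-SVP in the gas phase is 60.7 kcal/mol below the complex of the two partners, with C2-C3 at 1.60 Å (bond order 1.02), N9-C7 at 1.73 Å (0.94).

The point at 76% of that stretch is not the path's end: its energy stands 52.3 kcal/mol above the minimum at the product end of the path. The step carries a -113.0 kcal/mol reaction energy in electronic energy between the minima at the two ends of the path at B3LYP-D3(BJ)/def2-SVP in the gas phase.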